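`C[O:7][C:4]Cc1ccc(C#N)cc1.C[SiH3:1]`

Take nothing on trust, and read the drawing first. C4 carries two groups: O7 with its methyl group, and a methylene that leads to a benzene ring with a cyano group para to it. Si1 carries a methyl group, two other hydrogens and H1. The reaction as drawn is `C[O:7][C:4]Cc1ccc(C#N)cc1.C[SiH3:1]>>C[O:7][C@H:4](Cc1ccc(C#N)cc1)[SiH2:1]C`. As drawn, from left to right, this step is an insertion of a singlet carbene into the Si-H bond of a hydrosilane. In the drawn product C4 carries O7, the methylene, Si1 and the former H1. C4-Si1 forms, C4-H1 forms, and Si1-H1 breaks.

What should one expect from these structures? The forecaster reasoned that the lone pair on O7 would donate into the empty orbital on C4. That donation should raise the barrier. The forecaster argued that the filled Si1-H1 bond would be a good donor toward C4. H1 would then bridge toward C4 while Si1 stayed behind. The forecaster pictured Si1 swinging in to C4 only after the transition state. C4-H1 should therefore change before C4-Si1. The forecaster reasoned that a strongly exothermic step should have an early transition state. Hydrogen transfer and silicon migration were expected to merge into a single continuous descent, so that the path should run in one stage.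

Now each of these claims goes to the calculation. Energies are given in electronic energy at B3LYP-D3(BJ)/def2-SVP in the gas phase, unless something else is named, and a barrier is counted from the complex of the two partners. By bond order is meant the Wiberg bond order in the IAO basis, by charge the IAO charge.

Where does the transition state lie? The transition state comes at 52% of the stretch of the path in which the bonds change. How long are C4-Si1, C4-H1 and Si1-H1 at that place? 52% into the stretch of the path in which the bonds change, the electronic energy at B3LYP-D3(BJ)/def2-SVP in the gas phase stands at 3.0 kcal/mol above the complex of the two partners; C4-Si1 is 2.33 Å long (bond order 0.33), C4-H1 is 2.04 Å long (0.15), Si1-H1 is 1.53 Å long (0.76). The blind forecast that the transition state would be early holds: the three forming and breaking bonds have made 24% of their change in bond order at the transition state, on average: by that measure (under 40% early, over 60% late) it is early; where it lies on the way, in per cent of the stretch, is another measure.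

Which is further along there, C4-Si1 or C4-H1? At the transition state, C4-Si1 is further along than C4-H1. And where along the path does each of the two reach its midpoint? C4-Si1 is half changed at 63% of the stretch of the path in which the bonds change, and C4-H1 is half changed at 76% of that stretch. On the sequence of these two bonds, the blind forecast that C4-H1 would change before C4-Si1 along the path has the numbers leaning against it: they put C4-Si1 ahead, though not by enough on every measure for a firm call.

How high is the climb from the complex? The climb comes out as a barrier of 3.6 kcal/mol in electronic energy above the complex of the two partners at ωB97M-V/def2-TZVP//B3LYP-D3(BJ)/def2-SVP in the gas phase. Beside it stands a barrier of 3.0 kcal/mol in electronic energy above the complex of the two partners at B3LYP-D3(BJ)/def2-SVP in the gas phase. The blind forecast of 8.0 kcal/mol for the barrier in electronic energy above the complex of the two partners at B3LYP-D3(BJ)/def2-SVP in the gas phase was 5.0 kcal/mol too high.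

And what of the shape of the path? The blind forecast that the path would run in one stage does not hold: the path runs in two stages through a single transition state, with no minimum between them.

What is left of Si1-H1 toward the close of the stretch, and do C4-Si1 and C4-H1 stand complete there? 99% into the stretch of the path in which the bonds change, the electronic energy at B3LYP-D3(BJ)/def2-SVP in the gas phase stands at 33.3 kcal/mol below the complex of the two partners; C4-Si1 is 1.97 Å long (bond order 0.82), C4-H1 is 1.15 Å long (0.87), Si1-H1 is 2.03 Å long (0.05). Even so, at 99% of that stretch the path is not yet at its end: the energy there lies 34.0 kcal/mol above the minimum at the product end of the path. The calculation gives a reaction energy in electronic energy between the minima at the two ends of the path at B3LYP-D3(BJ)/def2-SVP in the gas phase that comes to -67.3 kcal/mol.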